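`CO[C:7](=[S:1])[O:5][c:8]1ccc(N(C)C(C)=O)cc1`

Start with the bonds that have to be made and broken, C8-S1 and C8-O5, in the reaction as drawn: `CO[C:7](=[S:1])[O:5][c:8]1ccc(N(C)C(C)=O)cc1>>CO[C:7]([S:1][c:8]1ccc(N(C)C(C)=O)cc1)=[O:5]`. As drawn, from left to right, this step is a 1,3 shift of an aryl group from oxygen to sulfur in O-aryl thiono compounds.

On the left stands a thiono carbonate. Its carbon C7 has three partners: the oxygen of a methoxy group, S1 through a double bond, and O5 through a single bond. O5 is the bridge between C7 and the aromatic ring, where it is tied to C8. S1 is a terminal atom, with C7 as its one neighbour. C8 is a ring carbon flanked by two ring carbons, each of which carries a hydrogen. Para to C8, the ring bears an amide nitrogen, and that nitrogen carries a methyl group and an acetyl group.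

On the right stands the isomeric thiocarbonate, also neutral, with the aryl group on sulfur. Here S1 is the bridge, single-bonded to both C7 and C8, and O5 is the terminal atom, double-bonded to C7.

The new bond on the product side is C8-S1, and C8-O5 is lost: C8 passes from O5 to S1. Between the same three atoms of the chain, O5-C7 rises to a double bond and C7-S1 drops to a single bond. The carbon C7 has three partners on the right as well, and sulfur and oxygen have traded roles on it.

A reaction energy is the difference between the reactant and the product, each at its lowest located minimum; the two levels differ in how the energy is computed, not in the structures: the geometries are those of B3LYP-D3(BJ)/def2-SVP; the comparison is of electronic energies in the gas phase. This step's reaction energy reads -12.9 kcal/mol at B3LYP-D3(BJ)/def2-SVP and -14.7 kcal/mol at ωB97M-V/def2-TZVP, a shift of -1.8 kcal/mol. For this class (253 counted steps), shifts run from -1.9 kcal/mol to -1.0 kcal/mol in eight cases of ten, with a median of -1.4 kcal/mol; among those counted, this step lies inside that span. As to a further step of the class, the class's rule gives that step's reaction energy at ωB97M-V/def2-TZVP as the one at B3LYP-D3(BJ)/def2-SVP less 1.4 kcal/mol; 0.5 kcal/mol is the margin (how far that span reaches from its median); such a margin covers the move from one level to the other and says nothing of the error left at the second. Worked on this step, -12.9 kcal/mol less 1.4 kcal/mol makes -14.3 kcal/mol, against -14.7 kcal/mol at ωB97M-V/def2-TZVP; the difference, 0.4 kcal/mol, is inside the margin; without the median shift the two values lie 1.8 kcal/mol apart.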